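In `C[C:3]1=[CH:6]C[CH:9]=[CH:7]1` a methyl group sits on C3, an inner carbon of the conjugated four-carbon unit whose ends are C6 and C9; a single methylene group ties these two ends into a five-membered ring. In `O=C(C(F)(F)F)[CH:2]=[CH2:1]` the terminal methylene carbon C1 is doubly bonded to C2, and C2 bears the carbonyl group, which in turn bears the trifluoromethyl group. On the way to `C[C:3]1=[CH:7][C@@H:9]2C[C@H:6]1[C@@H:2](C(=O)C(F)(F)F)[CH2:1]2` two bonds form, C6-C2 and C9-C1. C6-C3 drops to a single bond, C7-C9 drops to a single bond, C2-C1 drops to a single bond, and C3-C7 rises to a double bond. At the saddle point the reacting atoms form a ring of six atoms, and the approach treated is the exo one with the enone s-cis.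

The forecaster reasoned that the methyl group would feed some electron density into the diene. It thought that the trifluoromethyl ketone should pull the empty orbital of the alkene down strongly, and that the barrier would therefore be low. It expected the exo approach to add something to that. For the reaction energy the forecaster argued that two pi bonds would be traded for two sigma bonds while a bicyclic frame is built, so that a strong release of energy should result.

A convention comes before any energy: barriers are counted from the separated molecules; unless something else is named they are given in electronic energy, in the gas phase, at ωB97M-V/def2-TZVP//B3LYP-D3(BJ)/def2-SVP. With these settings the saddle point stands for a 9.1 kcal/mol barrier in electronic energy above the separated molecules at ωB97M-V/def2-TZVP//B3LYP-D3(BJ)/def2-SVP in the gas phase. On the height of the climb, the blind forecast of 12.0 kcal/mol for the barrier in electronic energy above the separated molecules at ωB97M-V/def2-TZVP//B3LYP-D3(BJ)/def2-SVP in the gas phase was 2.9 kcal/mol too high. The blind forecast of -36.0 kcal/mol for the reaction energy in electronic energy between the separate, relaxed molecules of the two sides at ωB97M-V/def2-TZVP//B3LYP-D3(BJ)/def2-SVP in the gas phase was 3.7 kcal/mol too low.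

The same saddle point can be quoted in other kinds of energy. Zero-point energy comes next: going from electronic energy to electronic energy with zero-point energy at B3LYP-D3(BJ)/def2-SVP in the gas phase raises the barrier, counted from the separated molecules, by 1.9 kcal/mol. The thermal terms yield a 10.3 kcal/mol barrier in enthalpy above the separated molecules at ωB97M-V/def2-TZVP//B3LYP-D3(BJ)/def2-SVP in the gas phase. In free energy the calculation finds a 23.7 kcal/mol barrier in free energy (harmonic, 1 atm) above the separated molecules at ωB97M-V/def2-TZVP//B3LYP-D3(BJ)/def2-SVP in the gas phase. With the low modes treated separately the result is a 24.7 kcal/mol barrier in free energy (low modes after Grimme, 1 atm) above the separated molecules at ωB97M-V/def2-TZVP//B3LYP-D3(BJ)/def2-SVP in the gas phase. The standard state of a free energy for dissolved species is a fixed concentration of one mole per litre for every species, in place of a fixed gas pressure. In that standard state the computed value is a 21.8 kcal/mol barrier in free energy (harmonic, 1 M) above the separated molecules at ωB97M-V/def2-TZVP//B3LYP-D3(BJ)/def2-SVP in the gas phase.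

The level of theory is the next choice, with the geometries left as they are: the barrier in electronic energy above the separated molecules in the gas phase, always with the saddle point and the minima on both sides as optimised at B3LYP-D3(BJ)/def2-SVP, comes to 2.0 kcal/mol at B3LYP-D3(BJ)/def2-SVP, 6.2 kcal/mol at B3LYP-D3(BJ)/def2-TZVP, -0.4 kcal/mol at PBE0-D3(BJ)/def2-SVP, 10.1 kcal/mol at ωB97X-D/def2-TZVP and 9.1 kcal/mol at ωB97M-V/def2-TZVP. For the change of basis set alone, going from B3LYP-D3(BJ)/def2-SVP to B3LYP-D3(BJ)/def2-TZVP//B3LYP-D3(BJ)/def2-SVP, in electronic energy in the gas phase, raises the barrier, counted from the separated molecules, by 4.2 kcal/mol. The medium is taken up at the end. For the polar solvent, going from the gas phase to the SMD (solvation model based on density) continuum model of acetonitrile at B3LYP-D3(BJ)/def2-SVP, in electronic energy, moves the barrier, counted from the separated molecules, by 0.4 kcal/mol, which counts as about the same. For the other solvent, going from the gas phase to the SMD (solvation model based on density) continuum model of toluene at B3LYP-D3(BJ)/def2-SVP, in electronic energy, moves the barrier, counted from the separated molecules, by 0.8 kcal/mol, which counts as about the same.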